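`S1[C@@H](C)CC(N(C([CH:3]=[CH2:9])=O)c2ccccc21)=O.C1CC[CH:2]CC1`

The bonds at issue are C9-C2 and C9-C3, in the reaction `S1[C@@H](C)CC(N(C([CH:3]=[CH2:9])=O)c2ccccc21)=O.C1CC[CH:2]CC1>>c1cc2c(N(C(=O)[CH:3][CH2:9][CH:2]3CCCCC3)C(=O)C[C@H](C)S2)cc1`. C9-C2 forms between the methylene carbon of the substrate and the radical carbon of the cyclohexyl radical. C9-C3 becomes a single bond. In the product as drawn, the unpaired electron stands on C3. The step is an attack of a carbon radical on the methylene carbon of an alkene that bears a carbonyl group.

What sits beside the reacting atoms? C9 carries two hydrogens. C3 carries one hydrogen and a carbonyl group. The carbon of that carbonyl group is bonded to a nitrogen, which belongs to a ring and bears a second carbonyl group within it. This ring has seven members, is fused to a benzene ring, and holds a sulfur atom and a carbon with a methyl group. C2, on the other partner, carries one hydrogen and two ring carbons.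

Two questions of geometry stand open. How close is C2 to C9 at the saddle? And how far has C9-C3 moved from its length in the substrate? The optimised transition state has C9-C2 measuring 2.39 Å at the transition state, and beside it a C9-C3 distance of 1.35 Å in the transition structure. On the reactant side the calculation shows a C9-C3 separation of 1.33 Å at the start of the path. On the product side the two bonds show C9-C2 of length 1.53 Å at the path's end and a C9-C3 distance of 1.48 Å in the path's last minimum.

The remaining questions concern energy: how high does the barrier lie, and where does the product lie against the reactants? For the energies, values are gas-phase free energy (298 K, 1 atm, low modes after Grimme), measured from the partners' complex. The geometries and energies were computed with a neural network potential named OrbMol v2. The calculation gives this step a 4.4 kcal/mol barrier. The step as drawn has a reaction energy of -26.3 kcal/mol from one end of the path to the other. The barrier is counted from one conformer and arrangement of the partners, and a lower one is not ruled out. The potential was trained to match ωB97M-V with def2-TZVPD.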